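Let us begin with what the forecaster could see: the structures of the two molecules, the bonds that change, the level of theory, the medium and the question asked. It could see no number from the calculation, neither an energy nor a distance. We put the same drawing on the board: `CC[N:3]=[N+:4]=[N-:2].c1coc([C:7]#[CH:6])n1>>CC[n:3]1[n:4][n:2][c:7](-c2ncco2)[cH:6]1`.

The step drawn here, read from left to right, is a 1,3-dipolar cycloaddition of an azide to an alkyne.

Partner A is `CC[N:3]=[N+:4]=[N-:2]`, which bears N2, N3 and N4, and partner B is `[CH:6]#[C:7]c1ncco1`, which bears C6 and C7.

We read the left side atom by atom. N3 carries the ethyl group and is bonded to N4, and N4 is bonded to the terminal N2, giving a chain of three nitrogens. In partner B, C6 is the terminal alkyne carbon and holds a hydrogen. C7 is the inner alkyne carbon and is joined to the oxazole ring at the carbon between its oxygen and its nitrogen. On the right side N3 is bonded to C6 and N2 is bonded to C7. The atoms N3, N4, N2, C7 and C6 now make a single ring of five, with the ethyl group on N3 and the oxazole ring on C7. So two bonds form, N3-C6 and N2-C7.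

Now we follow the forecaster from those structures. The forecaster pictured C6 as the nucleophilic end of the alkyne, and it mistakenly thought N3 would be the electrophilic nitrogen to pair with it, though in an azide the substituted nitrogen is the nucleophilic end and the terminal nitrogen is the electrophilic one. The forecaster expected the wider gap at N2-C7. It reasoned that each forming bond should stand beyond its final single-bond length and that each should lie inside van der Waals contact. The forecaster argued that the energy released on closing the ring should pull the saddle no later than midway, and it concluded that the transition state would be central. The forecaster judged partner A an unactivated and sluggish reactant. The forecaster judged partner B an unremarkable reactant too, and it concluded that a real climb from the complex of the two partners should remain.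

Now we turn to the calculation, and we start with the saddle point itself. The calculation locates it with a single imaginary frequency of 411i cm-1, and along the path the bonds change in one stage. We can look at what that mode does to the two new bonds: of the stretching of the two forming bonds in the imaginary mode, N3-C6 makes up 49%, and of the stretching of the two forming bonds in the imaginary mode, N2-C7 makes up 51%.

How far apart are the reacting atoms at the saddle point? The optimised structure has an N3-C6 distance of 2.11 Å at the transition state, and the forecast of 2.15 Å for N3-C6 is 0.04 Å longer than the calculated value and counts as a hit. We move across the board to the other new bond, where the same structure has an N2-C7 distance of 2.31 Å, and the forecast of 2.30 Å for N2-C7 is 0.01 Å shorter than the calculated value and counts as a hit. For scale, we write beside these the finished ring, which carries an N3-C6 distance of 1.35 Å at the product end of the path and an N2-C7 distance of 1.37 Å.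

Distances alone leave open how far the electrons have moved, so we need a second measure. Charges are IAO charges and bond orders are Wiberg bond orders in the IAO basis, at B3LYP-D3(BJ)/def2-SVP. The new bonds stand as N3-C6 with a bond order of 0.31 at the transition state and N2-C7 with a bond order of 0.25. Inside the two partners we find N3-N4 with a bond order of 1.45, N4-N2 with a bond order of 2.17 and C6-C7 with a bond order of 2.47. N3-C6 has covered 24% of the way to its product bond order, and N2-C7 has covered 19% of the way to its product bond order. On average the two forming bonds stand at 21% of their change in bond order. As for where the saddle lies along the path, the blind forecast that the transition state would be central does not hold: this is an early transition state.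

What happens to the charge between the partners at this point? Partner A has given up 0.08 e of charge at the transition state, and partner B has taken up 0.08 e of charge at the transition state.

That leaves the energies, and we take the whole step before the climb. Barriers are counted from the complex of the two partners; unless something else is named they are given in electronic energy, in the gas phase, at M06-2X/def2-TZVP//B3LYP-D3(BJ)/def2-SVP. Across the step the calculation has a -72.8 kcal/mol reaction energy in electronic energy between the minima at the two ends of the path at M06-2X/def2-TZVP//B3LYP-D3(BJ)/def2-SVP in the gas phase. Next we split the climb into what the partners pay and what they get back from each other. The 15.8 kcal/mol of electronic energy to distort partner A, the 9.0 kcal/mol of electronic energy to distort partner B and the electronic interaction energy of -11.6 kcal/mol between them add up to the barrier of 13.2 kcal/mol in electronic energy above the separated molecules at B3LYP-D3(BJ)/def2-SVP in the gas phase. The number we set out to estimate stands at the end of the board, as a barrier in electronic energy above the complex of the two partners at M06-2X/def2-TZVP//B3LYP-D3(BJ)/def2-SVP in the gas phase that comes to 23.9 kcal/mol. The blind forecast of 25.0 kcal/mol for the barrier in electronic energy above the complex of the two partners at M06-2X/def2-TZVP//B3LYP-D3(BJ)/def2-SVP in the gas phase lies 1.1 kcal/mol over the calculated value and counts as a hit.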